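`[CH2:4]=[NH+:3][CH2-:8].CC(=O)c1ccc([C:5]#[C:2]C)cc1`

Bonds to make here: C4-C2 and C8-C5, as drawn in `[CH2:4]=[NH+:3][CH2-:8].CC(=O)c1ccc([C:5]#[C:2]C)cc1>>CC(=O)c1ccc([C:5]2=[C:2](C)[CH2:4][NH:3][CH2:8]2)cc1`. On the other side of the ledger, C4-N3 drops to a single bond, and C2-C5 is a triple bond on the left and a double bond in the ring on the right. The step drawn here, read from left to right, is a 1,3-dipolar cycloaddition of an azomethine ylide to an alkyne.

Reading the partners off the drawing. The ylide `[CH2:4]=[NH+:3][CH2-:8]` is a chain of three heavy atoms: the methylene C4 is double-bonded to N3, N3 carries a hydrogen and the formal positive charge, and the methylene C8 on the other side of N3 carries the formal negative charge. The alkyne `CC(=O)c1ccc([C:5]#[C:2]C)cc1` has a methyl group on C2 and, on C5, a benzene ring with an acetyl group para to the alkyne. Mapping the labels: C4 ends up bonded to the methyl-bearing C2, and C8 to the aryl-bearing C5.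

The product `CC(=O)c1ccc([C:5]2=[C:2](C)[CH2:4][NH:3][CH2:8]2)cc1` has a five-membered ring containing one nitrogen, with the methyl and aryl groups on the two neighbouring ring carbons joined by the double bond. Walking round that ring: C5, C2, C4, N3, C8, and back to C5. N3 keeps its hydrogen and is now a neutral amine nitrogen, and the formal charges of the ylide are gone.

Conventions for everything numerical in these notes: the level is B3LYP-D3(BJ)/def2-SVP in the gas phase, the energies are given in electronic energy and a barrier is counted from the complex of the two partners, unless something else is named. For the bonds, bond orders are Wiberg bond orders in the IAO basis and charges are IAO charges.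

Where on the path does the transition state lie? The transition state comes at 24% of the stretch of the path in which the bonds change. The atoms to watch are C4 with C2 and C8 with C5: the point at 24% of the stretch of the path in which the bonds change has an electronic energy at B3LYP-D3(BJ)/def2-SVP in the gas phase of 3.3 kcal/mol above the complex of the two partners, with 2.39 Å for C4-C2 (bond order 0.23), 2.65 Å for C8-C5 (0.14).

And how high is the barrier itself? The calculation gives a 3.3 kcal/mol barrier at B3LYP-D3(BJ)/def2-SVP in the gas phase, in electronic energy, above the complex of the two partners, with a 4.9 kcal/mol barrier at ωB97M-V/def2-TZVP//B3LYP-D3(BJ)/def2-SVP in the gas phase, in electronic energy, above the complex of the two partners beside it.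

How far have the forming bonds got by the transition state? The two forming bonds have made 18% of their change in bond order at the transition state, on average: by that measure (under 40% early, over 60% late) it is early; where it lies on the way, in per cent of the stretch, is another measure. The path has a single stage.

Now C4 with C2 and C8 with C5 once more: the point at 74% of the stretch of the path in which the bonds change has an electronic energy at B3LYP-D3(BJ)/def2-SVP in the gas phase of 29.9 kcal/mol below the complex of the two partners, with 1.65 Å for C4-C2 (bond order 0.89), 2.07 Å for C8-C5 (0.66). The path goes on beyond the point at 74% of that stretch: the energy there is still 45.7 kcal/mol above the minimum at the product end of the path. For the step as a whole, the calculation finds a reaction energy of -75.6 kcal/mol at B3LYP-D3(BJ)/def2-SVP in the gas phase, in electronic energy, between the minima at the two ends of the path.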